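The reaction as drawn joins the substrate and the fluorobenzyl azide: `[CH:4]#[C:7]CN(c1ccc(cc1)C(=O)NCc1nccs1)Cc1ccc2c(c(O)nc(C)n2)c1.[N+:5](=[N:8]Cc1ccc(F)cc1)=[N-:9]>>n1c2c(cc(cc2)CN(c2ccc(cc2)C(=O)NCc2sccn2)C[c:7]2[cH:4][n:9][n:5][n:8]2Cc2ccc(cc2)F)c(nc1C)O`. As drawn, the step is a cycloaddition of an azide to a terminal alkyne that gives the 1,5-triazole.

In the substrate, a methylene group links the alkyne to the aniline nitrogen. C7 bears that methylene group, and C4 bears the terminal hydrogen. In the fluorobenzyl azide, N8 bears the benzyl group, N5 is the central nitrogen and N9 is the terminal one. In the product, C4-N9 and C7-N8 are new bonds, and they close the triazole ring.

The forecaster was given the drawings, the changing bonds, the method and the questions, and no number. The forecaster judged the alkyne to be essentially unactivated. It reasoned that the methylene group would allow the aniline nitrogen only a weak inductive pull and no conjugation. The forecaster judged the azide to be a plain alkyl-type azide, with the para fluorine too distant to matter. The barrier should then resemble that of a plain alkyl azide adding to a small alkyne, and it should mainly pay for bending the two groups. The forecaster argued that contact between the large aromatic partners should stabilise the reactants, and that some of this contact would be lost at the transition state. The approach of substituted C7 to substituted N8 should add a small penalty. The forecaster pictured terminal C4 meeting the exposed terminal N9 as the easier contact, so it expected C4-N9 to be the shorter forming bond at the saddle point. Substituents on both atoms should make C7-N8 the longer contact.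

A neural network potential named OrbMol v2 gave energies and geometries. The potential was fitted to ωB97M-V/def2-TZVPD. Energies and geometries both carry a correction from a small network taught on similar steps at the potential's target DFT level. Values are gas-phase electronic energy, measured from the complex of the two partners. The step faces a 28.9 kcal/mol barrier. The blind forecast of 23.0 kcal/mol for the barrier came out 5.9 kcal/mol too low. The step also has an energy change of -64.0 kcal/mol from one end of the path to the other. The start is one located arrangement of the partners, in one conformer, which need not be the lowest.

The geometry of the saddle point comes next. The charges and the Wiberg bond orders come from GFN2-xTB. Within the alkyne unit, the structure shows a C4-C7 bond order of 2.57 in the transition structure. The azide unit has an N8-N5 bond order of 1.47 and an N5-N9 bond order of 2.05. Between the partners, the substrate has given up electron density at the saddle point, and the fluorobenzyl azide has taken up electron density at the saddle point.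

In the product, the two new bonds show a C4-N9 separation of 1.36 Å in the path's last minimum and C7-N8 measuring 1.35 Å at the product end. The saddle point has C4-N9 measuring 2.10 Å in the transition state and a C4-N9 bond order of 0.30. The forecast of 2.08 Å for C4-N9 ended up 0.02 Å too short. The remaining new bond appears there with a C7-N8 bond order of 0.24 and C7-N8 measuring 2.17 Å at the transition state. The forecast of 2.24 Å for C7-N8 was 0.07 Å too long.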